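On seeing `O=CCN1CC1`, the forecaster reasoned that two hydrogens must leave carbons held apart by the nitrogen and meet as dihydrogen, with no catalyst and no outside partner to help. The labelled reaction is `O=C[CH2:1][N:9]1C[CH2:6]1>>[H][H].[O-]C=[CH:1][N+:9]1=[CH:6]C1`. C1 is the carbon between the formyl group and N9, and it bears H1. C6 is a carbon of the three-membered ring, bonded to N9, and it bears H6. As drawn, C1-H1 breaks, C6-H6 breaks and H1-H6 forms. The atoms H1, C1, N9, C6 and H6 close a ring of five at the transition state. The products are `[H][H]` and `[O-]C=[CH:1][N+:9]1=[CH:6]C1`, the latter drawn with a negative formal charge on oxygen and a positive one on N9.

The forecaster argued that the separated charges of the product would find no stabilising surroundings in the gas phase. It reasoned that a carbon-nitrogen double bond inside a three-membered ring should be costly. The forecaster reasoned that two carbon-hydrogen bonds would be given up for one bond between the hydrogens and a weak pi system, so that the barrier should be very demanding. Some help was expected from conjugation of the forming enolate with the nitrogen lone pair. For the geometry, the forecaster concluded that a step so costly in energy should pass through a late transition state, and it expected both carbon-hydrogen bonds to be stretched heavily there. The forecaster thought that C6 would gain the least from conjugation, so that C6-H6 should be the more stretched of the two. It expected C1-H1 to be supported by the developing enolate and to remain somewhat shorter than C6-H6.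

The geometry comes before the energy. The two bonds to hydrogen start from C6-H6 at 1.10 Å at the reactant end of the path and C1-H1 at 1.11 Å. At the saddle point the calculation gives 0.91 Å for H1-H6 and 1.63 Å for C6-H6 and 1.89 Å for C1-H1 at the transition state. Set side by side, C6-H6 at the transition state, 1.63 Å, is shorter than C1-H1, 1.89 Å. The forecaster's guess that C6-H6 would be the more stretched of the two does not hold. The dihydrogen molecule ends with H1-H6 at 0.76 Å at the product end of the path. The saddle point carries a single imaginary frequency of 807i cm-1, and the path runs in one stage. The motion along that mode can be divided among the three bonds: of the stretching of the three forming and breaking bonds in the imaginary mode, C6-H6 makes up 47%, while of the stretching of the three forming and breaking bonds in the imaginary mode, C1-H1 makes up 40%.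

How far has the bonding changed at this geometry? Here by bond order is meant the Wiberg bond order in the IAO basis, by charge the IAO charge, at B3LYP-D3(BJ)/def2-SVP. The calculation gives a C6-H6 bond order of 0.32 at the transition state, a C1-H1 bond order of 0.24 and an H1-H6 bond order of 0.64. The two bonds from N9 to the reacting carbons show an N9-C6 bond order of 1.23 and a C1-N9 bond order of 1.28. As an overall measure, the three forming and breaking bonds have made 69% of their change in bond order on average. The hydrogens can also be followed by their charges. H6 goes from a charge of 0.12 e on H6 at the reactant end of the path to a charge of 0.00 e on H6 at the transition state. H1 goes from a charge of 0.11 e on H1 at the reactant end of the path to a charge of -0.04 e on H1 at the transition state.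

The energies remain. For these, barriers are counted from the minimum at the reactant end of the path; unless something else is named they are given in electronic energy, in the gas phase, at ωB97M-V/def2-TZVP//B3LYP-D3(BJ)/def2-SVP. The calculation gives a barrier of 84.5 kcal/mol in electronic energy above the minimum at the reactant end of the path at ωB97M-V/def2-TZVP//B3LYP-D3(BJ)/def2-SVP in the gas phase. For the step as a whole it gives a reaction energy of 67.0 kcal/mol in electronic energy between the minima at the two ends of the path at ωB97M-V/def2-TZVP//B3LYP-D3(BJ)/def2-SVP in the gas phase.

The guesses can now be taken one by one. On the height of the climb, the blind forecast of 78.0 kcal/mol for the barrier in electronic energy above the minimum at the reactant end of the path at ωB97M-V/def2-TZVP//B3LYP-D3(BJ)/def2-SVP in the gas phase came out 6.5 kcal/mol too low. On the place of the saddle point along the path, the blind forecast that the transition state would be late holds: the saddle point is late. On the bond at the ring carbon, the blind forecast of 1.62 Å for C6-H6 at the transition state came out 0.01 Å too short, which counts as a hit. On the bond at the carbon next to the formyl group, the forecast of 1.55 Å for C1-H1 came out 0.34 Å too short.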